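`C1C[N+:2]([O-:7])=[CH:5]C1.CCS(=O)(=O)[C:8]#[N:1]`

The ring of atoms in which the bonds change is the one that carries the labels C5, N1, C8, O7 and N2 on the right-hand side of `C1C[N+:2]([O-:7])=[CH:5]C1.CCS(=O)(=O)[C:8]#[N:1]>>CCS(=O)(=O)[C:8]1=[N:1][C@@H:5]2CCC[N:2]2[O:7]1`. The step drawn here, read from left to right, is a 1,3-dipolar cycloaddition of a nitrone to a cyano group.

Two molecules stand on the left. The nitrone `[O-:7][N+:2]1=[CH:5]CCC1` is a five-membered ring made up of N2, C5 and three methylene groups. In it, N2 is double-bonded to C5 and bears O7, with the positive formal charge on N2 and the negative one on O7. The partner `CCS(=O)(=O)[C:8]#[N:1]` is ethylsulfonyl cyanide: C8 is joined to N1 by a triple bond and bears the sulfonyl group, whose sulfur also holds the ethyl group. One molecule stands on the right, `CCS(=O)(=O)[C:8]1=[N:1][C@@H:5]2CCC[N:2]2[O:7]1`, with no formal charge on N2 or O7.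

Two bonds form. The new bond C5-N1 joins the nitrone carbon to the cyano nitrogen, and the new bond O7-C8 joins the nitrone oxygen to the cyano carbon. No atom leaves either molecule. C5-N2 drops to a single bond, and N1-C8 drops from a triple to a double bond. C5, which bears one hydrogen, is a stereocentre on the product side, drawn in one configuration. The two five-membered rings of the product share the C5-N2 bond.

In this class two molecules become one; for both reaction energies the reactant side's energy is taken off the product side's: a difference between the separate, relaxed molecules of the two sides; the level is B3LYP-D3(BJ)/def2-SVP in the gas phase, for geometries and harmonic frequencies too; free energies are for ideal gases at 298.15 K, each species at 1 atm; the entropy term of a correction is minus that temperature times the change of entropy, so a loss of entropy gives it a plus sign. This step has an electronic reaction energy of -34.5 kcal/mol; in free energy it stands at -17.9 kcal/mol: a correction of +16.6 kcal/mol. The entropy term alone comes to +14.0 kcal/mol: the product is one molecule where two moved and turned freely, and that motion is now vibration; zero-point energy and thermal enthalpy make up the other +2.6 kcal/mol of the correction. Class aside, over 30,148 computed steps in which two molecules become one, none larger than 28 non-hydrogen atoms, the corrections have +18.1 kcal/mol as their median, and four in five of them lie from +16.0 kcal/mol to +19.8 kcal/mol; for a step whose class is not counted, that gives the rule by the count of molecules: electronic reaction energy plus 18.1 kcal/mol, margin 2.1 kcal/mol. That count is mostly of cycloadditions, though, and a whole class of any kind can lie outside its margin, often at about 15 kcal/mol. Among 69 counted steps of this class the median correction is +16.5 kcal/mol; +15.8 kcal/mol to +17.2 kcal/mol holds four in five; this step lies inside that range. For a further step of the class: add 16.5 kcal/mol to its electronic reaction energy to obtain the one in free energy; margin 0.7 kcal/mol, and at least four in five of the counted corrections lie that near the median; neither margin says how accurate a reaction energy is at this level: each measures the spread of the correction. This step by the count of molecules: -16.4 kcal/mol, against -17.9 kcal/mol from the calculation, a gap of 1.5 kcal/mol, inside the count's margin of 2.1 kcal/mol. The class's rule on this step: -34.5 kcal/mol plus 16.5 kcal/mol gives -18.0 kcal/mol, which lies 0.1 kcal/mol from the computed -17.9 kcal/mol, inside the class's margin of 0.7 kcal/mol; on this step the class's rule is the closer of the two.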